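What is the barrier of the step `c1ccc([C:3]#[N+:1][CH2-:6])cc1.COC(=O)C[C:7]#[CH:5]>>COC(=O)C[C:7]1=[CH:5][C:3](c2ccccc2)=[N:1][CH2:6]1`, and how far does that number depend on the level of theory?

In `[CH2-:6][N+:1]#[C:3]c1ccccc1` a phenyl group sits on C3, C3 is bonded to N1, and N1 carries the methylene end C6. N1 bears the positive formal charge and C6 the negative one. In `[CH:5]#[C:7]CC(=O)OC` C5 is the terminal carbon of the triple bond and bears a hydrogen, while C7 carries a methylene group that links it to the methyl ester group. Two bonds form, C3-C5 and C6-C7. C5-C7 is drawn triple in the alkyne and double in the product, and N1-C3 likewise drops from triple to double. The phenyl group stays on C3 and the ester side chain stays on C7. The product holds a five-membered ring with one nitrogen in it.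

As drawn, from left to right, this step is a 1,3-dipolar cycloaddition of a nitrile ylide to an alkyne.

The forecaster reasoned that this dipole lay high in energy and had a small frontier gap to the alkyne, so the barrier should be low. The phenyl group on C3 should temper the reactivity slightly, and bending the near-linear dipole should cost some energy. The remote ester group should polarise the alkyne only weakly. The forecaster reasoned that the overall step should be strongly downhill. The loss of the charge-separated dipole should be a large gain, and the product should gain nothing extra beyond the bond reorganisation.

Energies are given in electronic energy at ωB97M-V/def2-TZVP//B3LYP-D3(BJ)/def2-SVP in the gas phase and a barrier is counted from the separated molecules, unless something else is named.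

The calculation gives a 7.9 kcal/mol barrier in electronic energy above the separated molecules at ωB97M-V/def2-TZVP//B3LYP-D3(BJ)/def2-SVP in the gas phase. The blind forecast of 10.0 kcal/mol for the barrier in electronic energy above the separated molecules at ωB97M-V/def2-TZVP//B3LYP-D3(BJ)/def2-SVP in the gas phase lies 2.1 kcal/mol over the calculated value.

How far does the number move with the method? Level after level on the same structures (the saddle point and the minima on both sides, from B3LYP-D3(BJ)/def2-SVP), the barrier in electronic energy above the separated molecules in the gas phase reads 4.7 kcal/mol at B3LYP-D3(BJ)/def2-SVP, 9.6 kcal/mol at B3LYP/6-31G(d), 6.5 kcal/mol at B3LYP-D3(BJ)/def2-TZVP, 7.3 kcal/mol at ωB97X-D/def2-SVP and 7.9 kcal/mol at ωB97M-V/def2-TZVP.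

Three comparisons with the geometry's own level come next. Set against B3LYP-D3(BJ)/def2-SVP, B3LYP-D3(BJ)/def2-TZVP//B3LYP-D3(BJ)/def2-SVP raises the barrier, counted from the separated molecules, by 1.8 kcal/mol; both barriers are in electronic energy in the gas phase. Next, set against B3LYP-D3(BJ)/def2-SVP, ωB97X-D/def2-SVP//B3LYP-D3(BJ)/def2-SVP raises the barrier, counted from the separated molecules, by 2.6 kcal/mol; both barriers are in electronic energy in the gas phase. Finally, set against B3LYP-D3(BJ)/def2-SVP, B3LYP/6-31G(d)//B3LYP-D3(BJ)/def2-SVP raises the barrier, counted from the separated molecules, by 4.9 kcal/mol; both barriers are in electronic energy in the gas phase.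

The path ends in the product `COC(=O)CC1=CC(c2ccccc2)=NC1`. The step has a reaction energy of -93.0 kcal/mol in electronic energy between the minima at the two ends of the path at ωB97M-V/def2-TZVP//B3LYP-D3(BJ)/def2-SVP in the gas phase. The path also shows a reaction energy of -89.1 kcal/mol in electronic energy between the minima at the two ends of the path at B3LYP-D3(BJ)/def2-SVP in the gas phase. The two sides show a reaction energy of -98.3 kcal/mol in electronic energy between the separate, relaxed molecules of the two sides at ωB97M-V/def2-TZVP//B3LYP-D3(BJ)/def2-SVP in the gas phase. The blind forecast of -68.0 kcal/mol for the reaction energy in electronic energy between the separate, relaxed molecules of the two sides at ωB97M-V/def2-TZVP//B3LYP-D3(BJ)/def2-SVP in the gas phase lies 30.3 kcal/mol over the calculated value.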